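Note to self on this one. The forecaster had the two structures, the bonds that change, the level and the medium, and it had no number of the calculation: no energy, no length, no bond order.

The step as drawn is `C[Si](C)(C)[C@H:4]([CH2:9][CH:1]=[CH2:5])[C:2](F)=[CH2:3]>>C[Si](C)(C)/[CH:4]=[C:2](\F)[CH2:3][CH2:5][CH:1]=[CH2:9]`. The step drawn here, read from left to right, is a Cope rearrangement.

Reading the left side: C4 carries a hydrogen, the trimethylsilyl group, the chain through C9, and C2. C9 is joined to C1, and C1 is double-bonded to the methylene end C5. C2 carries the fluorine and is double-bonded to the methylene end C3. So the six carbons C5, C1, C9, C4, C2 and C3 make one chain with a double bond at each end. C9-C4 breaks, and a new bond C5-C3 forms between the two methylene ends. C1-C9 rises to a double bond and C5-C1 drops to a single bond. C4-C2 rises to a double bond and C2-C3 drops to a single bond. The product therefore has the trimethylsilyl group and the fluorine on the two carbons of the new double bond C4-C2, plus a terminal alkene at C1-C9.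

The forecaster judged the step clearly downhill from that product, and it expected this to pull the barrier below that of the unsubstituted parent system. The forecaster reasoned that the trimethylsilyl group would stabilise partial radical or cationic character on C4, so the breaking bond C9-C4 should be stretched beyond the forming bond. Between its two unsubstituted methylene carbons, C5-C3 should stay the tighter contact at the transition state. It pictured bond making and bond breaking as about equally complete, so it expected a central transition state.

Now the energies. What follows is electronic energy at ωB97M-V/def2-TZVP on geometries from B3LYP-D3(BJ)/def2-SVP in the gas phase, with each barrier counted from the minimum at the reactant end of the path, wherever nothing else is named. The overall balance of the step comes out as a reaction energy that comes to -3.3 kcal/mol between the minima at the two ends of the path, in electronic energy at ωB97M-V/def2-TZVP//B3LYP-D3(BJ)/def2-SVP in the gas phase. The climb itself is a barrier that comes to 35.9 kcal/mol above the minimum at the reactant end of the path, in electronic energy at ωB97M-V/def2-TZVP//B3LYP-D3(BJ)/def2-SVP in the gas phase. The blind forecast of 30.0 kcal/mol for the barrier in electronic energy above the minimum at the reactant end of the path at ωB97M-V/def2-TZVP//B3LYP-D3(BJ)/def2-SVP in the gas phase turned out 5.9 kcal/mol too low.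

Next the saddle point. The transition state carries a single imaginary frequency of 481i cm-1. The path has a single stage. The reacting atoms form a ring of six atoms there, in the chair shape.

The forming bond has C5-C3 measuring 1.55 Å at the product end of the path, against C5-C3 measuring 2.13 Å at the transition state. The forecast of 2.00 Å for C5-C3 turned out 0.13 Å too short, which counts as a hit. The breaking bond has C9-C4 measuring 1.55 Å at the reactant end of the path, against C9-C4 measuring 2.09 Å at the transition state. The forecast of 2.15 Å for C9-C4 turned out 0.06 Å too long, which counts as a hit. Side by side, C9-C4 at the transition state, 2.09 Å, is shorter than C5-C3, 2.13 Å.

One convention for the rest of these notes. By bond order is meant the Wiberg bond order in the IAO basis, by charge the IAO charge, at B3LYP-D3(BJ)/def2-SVP. The optimised structure has a bond order of 0.43 for C5-C3 at the transition state and a bond order of 0.48 for C9-C4. Around C1 it has a bond order of 1.42 for C1-C9 and a bond order of 1.47 for C5-C1. Around C2 it has a bond order of 1.38 for C4-C2 and a bond order of 1.44 for C2-C3. C5-C3 has covered 44% of the way to its product bond order, and C9-C4 has covered 51% of the way to its product bond order. The two forming and breaking bonds have made 48% of their change in bond order on average, with a synchronicity of 0.93 at the transition state.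

Now the position of the transition state along the path. The blind forecast that the transition state would be central holds: the transition state is central.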